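`C=[C:7](C)[NH:9]/[C:3](N)=[CH:2]/C`

I begin with the ring. Four atoms take part: C7, N9, C3 and C2. I write the step down as `C=[C:7](C)[NH:9]/[C:3](N)=[CH:2]/C>>[H]/[N:9]=[C:3](/N)[CH:2](C)[C:7](=C)C` and read it bond by bond.

In the reactant `C=[C:7](C)[NH:9]/[C:3](N)=[CH:2]/C`, N9 is bonded to C7 and to C3. C3 is double-bonded to C2. C7 and C2 are not bonded. In the product `[H]/[N:9]=[C:3](/N)[CH:2](C)[C:7](=C)C`, C7 sits on C2, and N9 keeps only C3 and its hydrogen. So C7-C2 forms. N9-C7 breaks. N9-C3 rises to a double bond. C3-C2 drops to a single bond. The group on C7 changes its partner, nitrogen in one picture, carbon in the other.

What sits around the ring? C7 carries a methyl group and a terminal methylene, on both sides. C3 carries an amino group. C2 carries a methyl group and one hydrogen. N9 carries one hydrogen.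

Now my questions. How close are C7 and C2 at the saddle point? How stretched is the bond that breaks? Which of the two has changed by the greater share?

Geometry comes next. The calculation gives lengths of 1.80 Å for C7-C2 and 1.57 Å for N9-C7 at the transition state.

Lengths alone do not give me shares of change, so I need bond orders, and a convention for them: the charges are IAO charges and the bond orders are of Wiberg's kind, in the IAO basis, at B3LYP-D3(BJ)/def2-SVP on the data set's geometries. The calculation gives a bond order of 0.67 for C7-C2 at the transition state and a bond order of 0.77 for N9-C7. On the shares: C7-C2 has made 68% of its change in bond order, and N9-C7 has made 25% of its change in bond order. C7-C2 is further along than N9-C7 at the transition state.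

What of the other two ring bonds? The calculation gives a bond order of 1.48 for N9-C3 at the transition state and a bond order of 1.05 for C3-C2.

Does the saddle point look like the reactant or like the product? By the calculation, on average the two forming and breaking bonds stand at 46% of their change in bond order at the transition state, and the transition state is central.

Where does the charge sit on the ring atoms? The calculation puts 0.16 e on C7 at the transition state, -0.29 e on N9 and -0.22 e on C2.

Only now the energies. A convention is due: unless something else is named, an energy here is an electronic energy at B3LYP-D3/TZVP in the gas phase, and a barrier is counted from the reactant as the data set optimised it on its own. The saddle point and the energies, at B3LYP-D3/TZVP, come from the RGD1 data set, which assigned the saddle point to this reaction with a trained classifier and reports no path followed from it at a DFT level; ours, on the data set's geometries, are the bond orders and charges, at B3LYP-D3(BJ)/def2-SVP.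

How high is the climb? The calculation gives a 60.9 kcal/mol barrier in electronic energy at B3LYP-D3/TZVP in the gas phase (above the reactant as the data set optimised it on its own).

How do the two sides compare? The calculation gives a -11.5 kcal/mol reaction energy in electronic energy at B3LYP-D3/TZVP in the gas phase (between the molecules of the two sides, each as the data set optimised it on its own).

And the way back? The calculation gives a 72.5 kcal/mol reverse barrier in electronic energy at B3LYP-D3/TZVP in the gas phase (above the product as the data set optimised it on its own).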